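`C[C:5]#[N+:1][N-:8][C:7](C1OCCO1)=[CH2:4]`

Which bonds have to be made and broken, and between which of the atoms C5, N1, N8, C7 and C4? You can read them off this reaction: `C[C:5]#[N+:1][N-:8][C:7](C1OCCO1)=[CH2:4]>>C[C:5]1=[N:1][N:8]=[C:7](C2OCCO2)[CH2:4]1`. As drawn, from left to right, this step is a 1,5-electrocyclisation of an N-vinyl nitrile imine.

What does the reactant look like? Walk along the chain and you will see it. A methyl group is bonded to C5, and C5 is triply bonded to N1. N1 carries a formal positive charge. N1 is singly bonded to N8, and N8 carries a formal negative charge. N8 is bonded to C7, and C7 is doubly bonded to C4, a methylene end with two hydrogens.

What else is on C7? A saturated ring is attached there through its carbon between two oxygen atoms. That ring has five members: the two oxygen atoms, two methylene groups and that carbon, which bears one hydrogen.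

So you have an open chain of five atoms, C5, N1, N8, C7 and C4, with C5 and C4 as its ends. Which bond is new? One bond forms: C5-C4 closes the chain, joining the carbon with the methyl group to the methylene end. And the bonds in between? C5-N1 is a triple bond in the reactant and a double bond in the product. N8-C7 rises to a double bond. C7-C4 drops to a single bond. No bond is lost outright.

Where are the charges now? The product is drawn with no formal charges. It holds a new five-membered ring. In that ring C5 bears the methyl group, C7 bears the oxygen-containing ring, and C4 keeps its two hydrogens.

Both barriers count from the reactant at its lowest located minimum, at B3LYP-D3(BJ)/def2-SVP in the gas phase, with geometries and harmonic frequencies of that level; in this class one molecule passes through the saddle point. Vibrations keep half a quantum each even at absolute zero: the zero-point energy; its change on the way to the saddle point goes into the barrier. The barrier goes from 18.4 kcal/mol in electronic energy to 17.7 kcal/mol with zero-point energy: by -0.7 kcal/mol. Four in five of 99 counted reactions of the class show a correction from -0.8 kcal/mol to -0.5 kcal/mol, median -0.7 kcal/mol. Among these reactions a correction of -0.7 kcal/mol brought the electronic barrier to the one with zero-point energy, within a margin of 0.2 kcal/mol, in at least four cases in five. Here: 17.7 kcal/mol with the median correction, 17.7 kcal/mol by the calculation: 0.0 kcal/mol apart, inside the margin.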